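`C[N:6]1[C:7](=[O:9])[C:5](=O)[C:2](Cl)=[C:8]1c1c(F)c(F)c(F)c(F)c1F`

Both molecules hold a five-membered ring. Its atoms run N6, C7, C5, C2, C8. N6 carries a methyl group, C7 and C5 are neighbouring carbonyl carbons, C2 carries chlorine, and C8 carries an aryl group. In one member that aryl group is pentafluorophenyl, `C[N:6]1[C:7](=[O:9])[C:5](=O)[C:2](Cl)=[C:8]1c1c(F)c(F)c(F)c(F)c1F`, and in the other it is phenyl, `C[N:6]1[C:7](=[O:9])[C:5](=O)[C:2](Cl)=[C:8]1c1ccccc1`. Nothing else differs.

What happens to the ring? For the pentafluorophenyl member the step is drawn as `C[N:6]1[C:7](=[O:9])[C:5](=O)[C:2](Cl)=[C:8]1c1c(F)c(F)c(F)c(F)c1F>>C/[N:6]=[C:8](\c1c(F)c(F)c(F)c(F)c1F)[C:2](Cl)=[C:5]=O.[C-:7]#[O+:9]`, and the phenyl member is drawn alike. Two bonds break, N6-C7 and C7-C5, and C7 leaves with O9 as carbon monoxide. N6-C8 rises to a double bond, C2-C8 drops to a single bond, C5-C2 rises to a double bond, and C7-O9 rises to a triple bond. The group that varies stands on C8. Neither breaking bond touches C8, which stands next to N6, one end of N6-C7.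

What should a change on C8 do to the barrier? The forecaster reasoned that a pentafluorophenyl group would draw density away from C8. It reasoned that the lone pair on N6 would then lean away from the carbonyl at C7, which would weaken N6-C7 in the reactant. A phenyl group was thought to donate into the ring and to keep that bond stronger. The forecaster expected the pentafluorophenyl member to have the lower barrier, and it guessed a figure for the gap.

How high do the two barriers come out? What follows is electronic energy at ωB97M-V/def2-TZVP on geometries from B3LYP-D3(BJ)/def2-SVP in the gas phase, with each barrier counted from the reactant at its lowest located minimum, wherever nothing else is named. On the direction of the effect: the blind forecast that the pentafluorophenyl member would have the lower barrier holds: the barrier in electronic energy above the reactant at its lowest located minimum at ωB97M-V/def2-TZVP//B3LYP-D3(BJ)/def2-SVP in the gas phase for the pentafluorophenyl member, 45.6 kcal/mol, is lower than that for the phenyl member, 47.8 kcal/mol. The blind forecast of 1.5 kcal/mol for the gap by which the pentafluorophenyl member would lie below the other, both barriers taken in electronic energy above the reactant at its lowest located minimum at ωB97M-V/def2-TZVP//B3LYP-D3(BJ)/def2-SVP in the gas phase, came out 0.7 kcal/mol too small, which counts as a hit. Between the two members, the barrier in electronic energy above the reactant at its lowest located minimum at ωB97M-V/def2-TZVP//B3LYP-D3(BJ)/def2-SVP in the gas phase of the phenyl member lies 2.2 kcal/mol above that of the pentafluorophenyl member.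

How far have the bonds come at each transition state? The bond orders are of Wiberg's kind, in the IAO basis and the charges are IAO charges, at B3LYP-D3(BJ)/def2-SVP. The two members are about the same in the share of its change in bond order that N6-C7 has made, the share of its change in bond order that C7-C5 has made, the charge on N6 and the charge on C5, all at the transition state. On the position along the path, the transition state is late in both members.

One atom remains to read, the carbon on its way out. The pentafluorophenyl member shows C7 with a charge of 0.20 e at the transition state of the pentafluorophenyl member, and the phenyl member shows C7 with a charge of 0.18 e at the transition state of the phenyl member.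

Where does the step end? Each ring opens to a ketene, `C/N=C(/C(Cl)=C=O)c1c(F)c(F)c(F)c(F)c1F` and `C/N=C(/C(Cl)=C=O)c1ccccc1`, beside carbon monoxide. The reaction energy in electronic energy between the separate, relaxed molecules of the two sides at ωB97M-V/def2-TZVP//B3LYP-D3(BJ)/def2-SVP in the gas phase for the phenyl member, 36.6 kcal/mol, is higher than that for the pentafluorophenyl member, 33.5 kcal/mol.

How far does the gap between the barriers hang on the level of theory? The functional used for the geometries gives its own pair of barriers: the barrier in electronic energy above the reactant at its lowest located minimum at B3LYP-D3(BJ)/def2-SVP in the gas phase for the pentafluorophenyl member, 48.2 kcal/mol, is lower than that for the phenyl member, 50.8 kcal/mol.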